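`CC(C)/[CH:6]=[S+:1]/[O-:7].C[C:2](C)=[CH:5]C(F)F`

Two bonds have to be made here, C6-C5 and O7-C2, in the reaction as drawn: `CC(C)/[CH:6]=[S+:1]/[O-:7].C[C:2](C)=[CH:5]C(F)F>>CC(C)[C@H:6]1[S:1][O:7][C:2](C)(C)[C@H:5]1C(F)F`. The step drawn here, read from left to right, is a 1,3-dipolar cycloaddition of a sulfine (a thiocarbonyl oxide) to an alkene.

What are you looking at on the left? The sulfine is a chain of three atoms: C6, S1 and O7. C6 carries one hydrogen and an isopropyl group, and a double bond joins it to S1. S1 has the positive formal charge and O7 the negative one, and O7 has no other partner. The alkene beside it has its double bond between C2 and C5. What sits on those two carbons? C2 bears two methyl groups and no hydrogen, while C5 bears one hydrogen and a difluoromethyl group.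

Which end meets which? The labels tell you: C6 of the sulfine bonds to C5 of the alkene, and O7 bonds to C2. S1, the middle atom of the chain, gains no new partner. And which bonds break? None outright: C6-S1 drops to a single bond, and C5-C2 drops to a single bond. At the saddle point the reacting atoms form a ring of five atoms, and the transition state is endo.

What is new in the product? You now have a saturated ring of five atoms with S1 and O7 side by side and no formal charges. C2 is a ring carbon with its two methyl groups, and C6 and C5 are drawn as stereocentres.

Barriers from the separated molecules, in electronic energy, in the gas phase, on geometries optimised at B3LYP-D3(BJ)/def2-SVP. +11.7 kcal/mol: by so much this step's barrier moves from B3LYP-D3(BJ)/def2-SVP, 3.6 kcal/mol, to B3LYP-D3(BJ)/def2-TZVP, 15.3 kcal/mol. Of its class 423 steps are computed alike: for them that move has a median of +9.3 kcal/mol, and eight of ten lie between +7.8 kcal/mol and +11.0 kcal/mol: this step lies over the upper end of that span. In eight of ten or more of these steps the class's median, added to the barrier at B3LYP-D3(BJ)/def2-SVP, gave the barrier at B3LYP-D3(BJ)/def2-TZVP to within 1.7 kcal/mol: on a next step of the class computed alike allow for that much. This step's own sum, 12.9 kcal/mol, misses its barrier at B3LYP-D3(BJ)/def2-TZVP by 2.4 kcal/mol: more than the allowance.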